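`CCOC(=O)[C:6]1=[C:7](C)[CH2:5][N:1]=[N:3][CH2:9]1>>CCOC(=O)[C:6]([C:7](C)=[CH2:5])=[CH2:9].[N:1]#[N:3]`

`C[C:6]1=[C:7](C)[CH2:5][N:1]=[N:3][CH2:9]1>>C[C:6]([C:7](C)=[CH2:5])=[CH2:9].[N:1]#[N:3]`

The two reactions shown share their class: either one, taken from left to right as drawn, is a retro-Diels-Alder loss of dinitrogen from a 3,6-dihydropyridazine to a diene.

One group is changed: the ethoxycarbonyl member has an ethoxycarbonyl group where the methyl member has a methyl group. The left-hand side of each reaction is one molecule, a six-membered ring with two adjacent nitrogen atoms. The right-hand side of each is two molecules, an open-chain diene and dinitrogen.

The bond changes are the same in both members. C5-N1 breaks and C9-N3 breaks, which opens the ring at both carbon-nitrogen bonds and releases N1 and N3 as dinitrogen. N3-N1 is a double bond on the left-hand side and a triple bond on the right-hand side. C5-C7 rises to a double bond, and C6-C9 rises to a double bond. C7-C6 drops to a single bond. C5 and C9 are now the methylene ends of the diene.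

The changed group stands on C6 on both sides, bonded there through its carbonyl carbon in the ethoxycarbonyl member and through its one carbon in the methyl member. C6 is itself an atom whose bonds change, in C6-C9 and C7-C6. On the left-hand side, it is next to C9, the ring carbon bonded to N3.

Lower means further towards the negative; at 1.0 kcal/mol or less apart, two reaction energies are too close to call; the four reaction energies are electronic energies, computed for the gas phase; the same structures, those optimised at B3LYP-D3(BJ)/def2-SVP, are used at both levels; either member's reaction energy is a difference between the separate, relaxed molecules of the two sides: right-hand side less left-hand side.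

The reaction energies at B3LYP-D3(BJ)/def2-SVP are -25.8 kcal/mol (the ethoxycarbonyl member) and -30.3 kcal/mol (the methyl member); the difference comes to 4.5 kcal/mol, and the lower value belongs to the methyl member.

The ethoxycarbonyl member has a reaction energy of -32.1 kcal/mol at B3LYP-D3(BJ)/def2-TZVP, the methyl member one of -36.6 kcal/mol; the difference comes to 4.5 kcal/mol, and the lower value belongs to the methyl member.

The difference, the methyl member's reaction energy less the ethoxycarbonyl member's, is what a formal exchange would cost or give: the methyl member's reaction forwards together with the ethoxycarbonyl member's backwards.

The step from B3LYP-D3(BJ)/def2-SVP to B3LYP-D3(BJ)/def2-TZVP changes the reaction energy of the ethoxycarbonyl member by -6.3 kcal/mol and that of the methyl member by -6.3 kcal/mol; the difference is -4.5 kcal/mol both times: unchanged to the tenth.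

The count for this class covers 315 pairs built from 253 reactions: the median sizes are 6.1 kcal/mol for the shift of a reaction energy and 0.3 kcal/mol for the change of a difference; in eight pairs out of ten the change stays at 0.7 kcal/mol or less; a lower member is named at B3LYP-D3(BJ)/def2-SVP in 240 pairs; at B3LYP-D3(BJ)/def2-TZVP that member stays lower in 224, gives way in none, and the call is too close in 16; that count includes this pair.

If a further pair from the class is to be judged, take the difference at B3LYP-D3(BJ)/def2-TZVP to be its value at B3LYP-D3(BJ)/def2-SVP: within 0.7 kcal/mol of that value eight times out of ten; the ranking is kept in 224 of 240 ranked pairs; the 0.3 kcal/mol of a difference compares with 6.1 kcal/mol for a reaction energy on its own: at least double; agreement between the two settings is counted; the accuracy of either level is a separate matter.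

The rule holds exactly here: the difference is the same to the tenth at both settings; the methyl member stays the lower member, at B3LYP-D3(BJ)/def2-SVP and at B3LYP-D3(BJ)/def2-TZVP.

How often such an estimate holds was counted on some computed cases of the class; for further cases it may hold less often.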